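`F/[CH:7]=[CH:5]/[CH:3]=[CH2:9].[CH2:6]=[CH2:1]`

Notes to self, fluorobutadiene plus ethene. At the saddle point the reacting atoms form a ring of six: C7, C5, C3, C9, C6, C1. The whole step is `F/[CH:7]=[CH:5]/[CH:3]=[CH2:9].[CH2:6]=[CH2:1]>>F[C@@H:7]1[CH:5]=[CH:3][CH2:9][CH2:6][CH2:1]1`. The diene `F/[CH:7]=[CH:5]/[CH:3]=[CH2:9]` carries fluorine on C7 and has a plain methylene end at C9. The partner is ethene, `[CH2:6]=[CH2:1]`.

Reading the drawn structures: C9-C6 forms and C7-C1 forms, two new bonds in the same step. C9-C3 drops to a single bond, C5-C7 drops to a single bond, and C6-C1 drops to a single bond. C3-C5 rises to a double bond. The product `F[C@@H]1C=CCCC1` is a cyclohexene with fluorine on the carbon next to the double bond.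

The saddle point and the minima on both sides were optimised at B3LYP-D3(BJ)/def2-SVP. Every other level here is a single point on those geometries.

Questions I want answered: how high is the barrier at the geometry's own level? What does each of the other levels give for it? Which way, and by how much, is each of them shifted?

Convention before any number: energies are given in electronic energy at B3LYP-D3(BJ)/def2-SVP in the gas phase, unless something else is named, and a barrier is counted from the separated molecules.

For the climb to this saddle point, on the geometries optimised at B3LYP-D3(BJ)/def2-SVP, the saddle point's and those of the minima on both sides, the barrier in electronic energy above the separated molecules in the gas phase comes to 15.5 kcal/mol at B3LYP-D3(BJ)/def2-SVP, 21.8 kcal/mol at B3LYP/6-31G(d), 18.8 kcal/mol at B3LYP-D3(BJ)/def2-TZVP, 16.9 kcal/mol at M06-2X/6-31G(d) and 21.5 kcal/mol at ωB97M-V/def2-TZVP.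

Now the reaction energies, same order of levels. The geometry's own level yields a reaction energy in electronic energy between the separate, relaxed molecules of the two sides at B3LYP-D3(BJ)/def2-SVP in the gas phase that comes to -48.7 kcal/mol. Next stands a reaction energy in electronic energy between the separate, relaxed molecules of the two sides at B3LYP/6-31G(d)//B3LYP-D3(BJ)/def2-SVP in the gas phase that comes to -44.0 kcal/mol. Then there is a reaction energy in electronic energy between the separate, relaxed molecules of the two sides at B3LYP-D3(BJ)/def2-TZVP//B3LYP-D3(BJ)/def2-SVP in the gas phase that comes to -42.1 kcal/mol. The fourth entry is a reaction energy in electronic energy between the separate, relaxed molecules of the two sides at M06-2X/6-31G(d)//B3LYP-D3(BJ)/def2-SVP in the gas phase that comes to -54.5 kcal/mol. The fifth is a reaction energy in electronic energy between the separate, relaxed molecules of the two sides at ωB97M-V/def2-TZVP//B3LYP-D3(BJ)/def2-SVP in the gas phase that comes to -49.5 kcal/mol.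

Finally the shifts of the barrier, each level in turn. Set against B3LYP-D3(BJ)/def2-SVP, B3LYP/6-31G(d)//B3LYP-D3(BJ)/def2-SVP raises the barrier, counted from the separated molecules, by 6.2 kcal/mol, both in electronic energy in the gas phase. Set against B3LYP-D3(BJ)/def2-SVP, B3LYP-D3(BJ)/def2-TZVP//B3LYP-D3(BJ)/def2-SVP raises the barrier, counted from the separated molecules, by 3.2 kcal/mol, both in electronic energy in the gas phase. Set against B3LYP-D3(BJ)/def2-SVP, M06-2X/6-31G(d)//B3LYP-D3(BJ)/def2-SVP raises the barrier, counted from the separated molecules, by 1.3 kcal/mol, both in electronic energy in the gas phase. Set against B3LYP-D3(BJ)/def2-SVP, ωB97M-V/def2-TZVP//B3LYP-D3(BJ)/def2-SVP raises the barrier, counted from the separated molecules, by 5.9 kcal/mol, both in electronic energy in the gas phase.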